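The formyl member: `C[C:8]#[N+:4][S-:7].C[C:6](C)=[CH:3]C=O>>C[C:8]1=[N:4][S:7][C:6](C)(C)[C@H:3]1C=O`

The methoxymethyl member: `C[C:8]#[N+:4][S-:7].COC[CH:3]=[C:6](C)C>>COC[C@@H:3]1[C:8](C)=[N:4][S:7][C:6]1(C)C`

One class holds both reactions shown: taken from left to right as drawn, either one is a 1,3-dipolar cycloaddition of a nitrile sulfide to an alkene.

The single change between the two is the group on C3: a formyl group in the formyl member, a methoxymethyl group in the methoxymethyl member. On the left-hand side of each reaction stand two molecules. One is the nitrile sulfide, the same in both: a methyl group on C8, a triple bond from C8 to N4, and N4 bound to S7, with a positive formal charge on N4 and a negative one on S7. The other is the alkene, with a double bond C3-C6, two methyl groups on C6, and a hydrogen and the changed group on C3. On the right-hand side stands one molecule, built around a five-membered ring. Its ring runs C8, N4, S7, C6, C3 and back to C8. Two bonds form, C8-C3 and S7-C6. C3-C6 drops to a single bond, C8-N4 is a double bond on the right, and the formal charges are gone. The changed group sits directly on C3, an atom whose bonds change: on an alkene carbon on the left, on a ring carbon next to C8 and C6 on the right. In the formyl member its carbonyl carbon is the atom bound to C3. In the methoxymethyl member a methylene carbon is bound to C3, and the methoxy oxygen sits on that methylene carbon.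

What is compared throughout is the electronic reaction energy in the gas phase; a reaction energy is, for both members, the difference between the separate, relaxed molecules of the two sides, left-hand side subtracted from right-hand side; a difference of 1.0 kcal/mol or less is too close to call; above that, the lower reaction energy is the more negative or less positive one; the structures of reactants and products were optimised once, at B3LYP-D3(BJ)/def2-SVP, and both levels use them.

For the reaction energy at M06-2X/def2-TZVP the calculation returns -39.5 kcal/mol for the formyl member and -44.5 kcal/mol for the methoxymethyl member; the two differ by 5.0 kcal/mol, with the methoxymethyl member the lower.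

The reaction energies at ωB97M-V/def2-TZVP are -45.4 kcal/mol (the formyl member) and -50.5 kcal/mol (the methoxymethyl member); the methoxymethyl member's reaction energy is the lower of the two, by 5.1 kcal/mol.

Subtracting the formyl member's reaction energy from the methoxymethyl member's gives the energy of a formal exchange: the methoxymethyl member's reaction forwards, the formyl member's backwards.

The formyl member's reaction energy shifts by -5.9 kcal/mol between M06-2X/def2-TZVP and ωB97M-V/def2-TZVP; the methoxymethyl member's shifts by -6.0 kcal/mol; with its sign, the difference is -5.0 kcal/mol before and -5.1 kcal/mol after the change, 0.1 kcal/mol apart.

Within the class (1,131 counted pairs from 621 reactions), a pair's difference changes by a median of 0.4 kcal/mol, against 6.0 kcal/mol for a reaction energy alone, both as sizes; in eight pairs out of ten the change is 0.8 kcal/mol or less; a lower member is named at M06-2X/def2-TZVP in 890 pairs; at ωB97M-V/def2-TZVP that member stays lower in 823, gives way in none, and the call is too close in 67; this pair is part of that count.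

For a pair of the class that was not counted, the difference at M06-2X/def2-TZVP is kept as the estimate at ωB97M-V/def2-TZVP, with 0.8 kcal/mol either way covering eight cases out of ten; the ranking is kept in 823 of 890 ranked pairs; one reaction energy alone shifts by 6.0 kcal/mol in the median, at least double the 0.4 kcal/mol of a difference; whether either level is right in itself, these counts do not say.

Held against that rule, this pair's difference changes by 0.1 kcal/mol, within the rule's 0.8 kcal/mol; the methoxymethyl member stays the lower member, at M06-2X/def2-TZVP and at ωB97M-V/def2-TZVP.

How often such an estimate holds was counted on some computed cases of the class; for further cases it may hold less often.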